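Bonds to make and break, read off `CO[c:8]1[cH:7][cH:1]o[cH:2]1.CCOC[CH:6]=[O:4]>>CCOC[C@H:6]1[C@H:1]2O[C@H:2]([C:8](OC)=[CH:7]2)[O:4]1`: C1-C6 forms and C2-O4 forms. I see no atom leaving either molecule. C6-O4 drops to a single bond. C1-C7 drops to a single bond, C8-C2 drops to a single bond, and C7-C8 rises to a double bond.

I check the atoms. In the five-membered ring, C8 carries the methoxy group. C2 is bonded to C8 and to the ring oxygen. C1 is the other carbon on that oxygen, and C7 links C1 to C8. In the second molecule, C6 is the carbonyl carbon, O4 is its oxygen, and C6 carries the ethoxymethyl chain. So C1 takes C6 and C2 takes O4. In the drawn product, three links join C1 and C2: the ring oxygen, the pair C7 and C8, and the pair C6 and O4.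

As drawn, from left to right, this step is a hetero-Diels-Alder reaction of a diene with a heterodienophile.

At the saddle point the reacting atoms form a ring of six atoms, and the shape is exo. The saddle point and the minima on both sides were optimised at B3LYP-D3(BJ)/def2-SVP in the gas phase. Every other level here is a single point on those structures. So I have three questions. How high is the barrier at the level of the geometry? What do the other levels give? How far is each from that starting figure?

I fix the convention now. Unless something else is named, an energy here is an electronic energy at B3LYP-D3(BJ)/def2-SVP in the gas phase and a barrier is counted from the separated molecules. The calculation gives a barrier of 20.3 kcal/mol in electronic energy above the separated molecules at B3LYP-D3(BJ)/def2-SVP in the gas phase.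

The single points come next. One of them yields a barrier of 25.8 kcal/mol in electronic energy above the separated molecules at B3LYP/6-31G(d)//B3LYP-D3(BJ)/def2-SVP in the gas phase. Another yields a barrier of 24.4 kcal/mol in electronic energy above the separated molecules at M06-2X/def2-TZVP//B3LYP-D3(BJ)/def2-SVP in the gas phase. The third yields a barrier of 22.1 kcal/mol in electronic energy above the separated molecules at ωB97X-D/def2-SVP//B3LYP-D3(BJ)/def2-SVP in the gas phase.

Now the two ends of the step. How do the product and the two starting molecules stand against each other? I start at the level of the geometry, with a -1.9 kcal/mol reaction energy in electronic energy between the separate, relaxed molecules of the two sides at B3LYP-D3(BJ)/def2-SVP in the gas phase. The single points follow in the same order. One yields a 2.4 kcal/mol reaction energy in electronic energy between the separate, relaxed molecules of the two sides at B3LYP/6-31G(d)//B3LYP-D3(BJ)/def2-SVP in the gas phase. Next comes a -4.0 kcal/mol reaction energy in electronic energy between the separate, relaxed molecules of the two sides at M06-2X/def2-TZVP//B3LYP-D3(BJ)/def2-SVP in the gas phase. I close this list with a -5.9 kcal/mol reaction energy in electronic energy between the separate, relaxed molecules of the two sides at ωB97X-D/def2-SVP//B3LYP-D3(BJ)/def2-SVP in the gas phase.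

Back to the barriers, one level at a time, in the order I used. From B3LYP-D3(BJ)/def2-SVP to B3LYP/6-31G(d)//B3LYP-D3(BJ)/def2-SVP the barrier, counted from the separated molecules, rises by 5.5 kcal/mol; both barriers are in electronic energy in the gas phase. I write that down and take the next level. From B3LYP-D3(BJ)/def2-SVP to M06-2X/def2-TZVP//B3LYP-D3(BJ)/def2-SVP the barrier, counted from the separated molecules, rises by 4.1 kcal/mol; both barriers are in electronic energy in the gas phase. One level remains. From B3LYP-D3(BJ)/def2-SVP to ωB97X-D/def2-SVP//B3LYP-D3(BJ)/def2-SVP the barrier, counted from the separated molecules, rises by 1.8 kcal/mol; both barriers are in electronic energy in the gas phase.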